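`C[N+:1](C)([C@@H:5](CCCC#N)[CH3:8])[O-:2]`

What has to happen to H8-O2, H8-C8 and C5-N1 in `C[N+:1](C)([C@@H:5](CCCC#N)[CH3:8])[O-:2]>>N#CCCC[CH:5]=[CH2:8].C[N:1](C)[OH:2]`?

As drawn, from left to right, this step is a Cope elimination. H8-O2 forms, while H8-C8 and C5-N1 break, all in the same step. The reactant is an amine oxide: N1 carries a positive formal charge and O2, bonded to it, a negative one. Besides O2, N1 bears two methyl groups and C5. C5 is a stereocentre holding one hydrogen, the methyl carbon C8 and a chain of three methylene groups that ends in a cyano group. H8 is one of the three hydrogens on C8. Two molecules result. In `[CH2:8]=[CH:5]CCCC#N`, C8-C5 rises to a double bond, with C8 now a methylene end and C5 bearing one hydrogen and the chain. In `C[N:1](C)[OH:2]`, N1 and O2 are neutral, and O2 bears the former H8.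

Barriers from the reactant at its lowest located minimum, in electronic energy, in the gas phase, on geometries optimised at B3LYP-D3(BJ)/def2-SVP. At B3LYP/def2-SVP this step's barrier is 17.6 kcal/mol, at B3LYP-D3(BJ)/def2-SVP 17.4 kcal/mol: a move by -0.2 kcal/mol. For that change the class's median is +0.7 kcal/mol over 81 steps computed alike; eight of ten lie between -0.2 kcal/mol and +1.6 kcal/mol; this step lies at the lower edge of that span. The steps scatter around the class's median move, +0.7 kcal/mol, by more than its size, so mind the allowance first; on a next step computed alike the B3LYP/def2-SVP barrier and the class's median together estimate the barrier that B3LYP-D3(BJ)/def2-SVP would give, allowance 0.9 kcal/mol: it held in eight of ten or more of these steps. With nothing added this step's barriers at B3LYP/def2-SVP and at B3LYP-D3(BJ)/def2-SVP lie 0.2 kcal/mol apart; with the median added the sum reads 18.3 kcal/mol and misses by 0.9 kcal/mol: within the allowance; here the barrier at B3LYP/def2-SVP taken as it is lies nearer than the sum. This step is itself among the 81 steps counted. B3LYP-D3(BJ)/def2-SVP puts this step's barrier too low: on the same geometries ωB97M-V/def2-TZVP gives 26.6 kcal/mol.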